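Here is what the forecaster saw: `Cc1ccc([C:5]([CH:4]=[CH2:3])=[N+:7]=[N-:2])cc1>>Cc1ccc([C:5]2=[CH:4][CH2:3][N:2]=[N:7]2)cc1`. The forecaster thought of an intramolecular ring closure, with the terminal nitrogen N2 reaching for the terminal alkene carbon C3. I check the drawing myself. C5 carries the methyl-substituted aryl ring, the vinyl unit C4 and C3, and the diazo unit N7 and N2. On the right, C3-N2 is the one new bond. C3-C4 drops to a single bond. C4-C5 rises to a double bond, and C5-N7 drops to a single bond. The product holds a five-membered ring with two nitrogens, and the aryl ring stays on C5. The step drawn here, read from left to right, is a 1,5-electrocyclisation of a vinyldiazo compound to a 3H-pyrazole.

Now I walk through the forecaster's reasoning, one item at a time. First the height of the climb. The forecaster thought the aryl group would stabilise the open reactant through conjugation and would raise the barrier slightly. The forecaster reasoned that entropy would be lost on closing the chain. The forecaster argued that the closure would disrupt the aryl-diazo conjugation somewhat. The forecaster expected the remote methyl group to change little. Next the new bond. The forecaster expected C3-N2 to be still long at the transition state, at a distance typical of forming carbon-nitrogen bonds. Then the look of the transition state. The forecaster reasoned that the closure would be strongly exergonic because a diazo group would become a cyclic azo linkage. The forecaster concluded that the transition state would be central overall.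

That is the forecast, and I move to the calculation. The path has a single stage. Before any energy I fix the convention: unless something else is named, an energy here is a free energy (harmonic, 1 atm) at M06-2X/def2-TZVP on geometries from B3LYP-D3(BJ)/def2-SVP in the gas phase, and a barrier is counted from the minimum at the reactant end of the path. How high is the climb? In the calculation it comes out as a barrier of 27.3 kcal/mol in free energy (harmonic, 1 atm) above the minimum at the reactant end of the path at M06-2X/def2-TZVP//B3LYP-D3(BJ)/def2-SVP in the gas phase. The blind forecast of 21.0 kcal/mol for the barrier in free energy (harmonic, 1 atm) above the minimum at the reactant end of the path at M06-2X/def2-TZVP//B3LYP-D3(BJ)/def2-SVP in the gas phase came out 6.3 kcal/mol too low. And the balance of the whole step? I write down a -9.1 kcal/mol reaction energy in free energy (harmonic, 1 atm) between the minima at the two ends of the path at M06-2X/def2-TZVP//B3LYP-D3(BJ)/def2-SVP in the gas phase.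

Now the new bond. The optimised structure has C3-N2 at 2.20 Å at the transition state. The forecast of 2.22 Å for C3-N2 came out 0.02 Å too long, which counts as a hit. For the finished bond I note C3-N2 at 1.47 Å at the product end of the path.

Next I want charges and bond orders, and I pin down their meaning: the charges are IAO charges and the bond orders are of Wiberg's kind, in the IAO basis, at B3LYP-D3(BJ)/def2-SVP. I take the charges atom by atom. For C3 I set -0.32 e on C3 at the reactant end of the path beside -0.33 e on C3 at the transition state. For N2 I set -0.11 e on N2 at the reactant end of the path beside -0.09 e on N2 at the transition state.

How far has the new bond come? I read a bond order of 0.44 for C3-N2. C3-N2 stands at 39% of its change in bond order. The other three bonds on the list come next. I write down a bond order of 1.46 for C3-C4, a bond order of 1.39 for C4-C5 and a bond order of 2.12 for N7-N2. On the look of the step as a whole: the blind forecast that the transition state would be central does not hold: the transition state is early.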